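Picture somebody who sees only the two structures and no number at all. The forecaster thought at once of a four-membered ring that opens while a hydrogen changes its place. Here is the step with its labels: `C1N[CH2:6][C:4]1=[N:5][OH:3]>>C(N[CH3:6])[C:4]#[N+:5][O-:3]`. You can read the changes off the drawing yourself. The reactant `[OH:3][N:5]=[C:4]1CN[CH2:6]1` is an oxime whose carbon C4 sits in a ring of four atoms, next to the methylene carbon C6. C4-C6 breaks, O3-H3 breaks, and C6-H3 forms, so that C6 is a methyl carbon on nitrogen in the product `[CH3:6]NC[C:4]#[N+:5][O-:3]`. The product is one open chain, drawn with a triple bond between C4 and N5, a positive formal charge on N5 and a negative one on O3. The reacting atoms O3, N5, C4, C6 and H3 make a ring of five at the transition state.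

How high would the barrier be? The forecaster reasoned that opening the small ring would make the cleavage cheaper. It reasoned also that the amino nitrogen next to C6 would help that carbon as its ring bond gives way. Against this, the forecaster argued that a hydrogen should find it hard to go from oxygen to carbon inside so tight a ring of five. The forecaster thought that turning the oxime into a dipolar, reactive product would cost energy as well. From these points the forecaster concluded that the barrier should be demanding.

What would the transition state look like? The forecaster assumed that the product would lie above the reactant, and it reasoned that the hydrogen transfer would be the hardest motion. The forecaster inferred that the transition state should be late. It pictured a stretched bond from oxygen to hydrogen, and it expected the new bond from carbon to hydrogen to be the further formed of the two.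

Now to the calculation.

Bond orders (Wiberg, IAO basis) and IAO charges are ours, at B3LYP-D3(BJ)/def2-SVP on the geometries of the data set of Grambow, Pattanaik and Green, as is any energy named at that level. The saddle point and the energies at ωB97X-D3/def2-TZVP are that set's own: electronic energies in the gas phase, each side as the set optimised it. The set checked that the motion of the imaginary mode fits the bonds that change, and it reports no path followed down from the saddle point.

Where do the three forming and breaking bonds stand? The calculation gives C6-H3 at 1.33 Å and C4-C6 at 2.00 Å and O3-H3 at 1.38 Å at the transition state. For scale, set beside these C4-C6 at 1.50 Å in the reactant and O3-H3 at 0.96 Å. The new bond has C6-H3 at 1.09 Å in the product. In bond orders the calculation gives a bond order of 0.53 for C6-H3 at the transition state. On the two breaking bonds: the bond order of C4-C6 at the transition state, 0.37, and that of O3-H3, 0.35, are about the same. What about the two bonds that the drawing changes only in multiplicity or charge? The calculation gives a bond order of 2.10 for N5-C4 at the transition state and a bond order of 1.23 for O3-N5.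

How far has each bond come? On the hydrogen's two bonds: O3-H3 stands at 58% of its change in bond order, and C6-H3 stands at 55% of its change in bond order. On the ring bond: C4-C6 stands at 63% of its change in bond order. Over the set: on average the three forming and breaking bonds stand at 59% of their change in bond order.

You may also ask what the hydrogen carries. The calculation gives H3 with a charge of 0.37 e in the reactant and C6 with a charge of -0.17 e. At the saddle point it gives H3 with a charge of 0.21 e at the transition state and C6 with a charge of -0.31 e.

And the energies? The calculation gives a 71.4 kcal/mol barrier above the reactant. For the step as a whole it gives a reaction energy of 2.9 kcal/mol. For the way back there is a reverse barrier above the product that comes to 68.4 kcal/mol.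

Now go through the items one at a time. On the height: the blind forecast of 52.0 kcal/mol for the barrier was 19.4 kcal/mol too low. On the new bond to carbon: the blind forecast of 1.40 Å for C6-H3 at the transition state was 0.07 Å too long, which counts as a hit. On the bond to oxygen: the forecast of 1.20 Å for O3-H3 was 0.18 Å too short. On the position of the saddle point: the blind forecast that the transition state would be late does not hold: this is a central transition state.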